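In the dipole `O=C1CC[N+:4](=[CH2:1])[N-:7]1` the methylene carbon C1 is doubly bonded to the cationic N4, and N4 is singly bonded to the anionic N7. N7 stands next to the carbonyl carbon of a five-membered ring, and from N4 the ring runs through two methylene groups to that carbonyl carbon. The alkene `CO[C:5](C)=[CH2:6]` has a terminal methylene carbon C6 and a substituted carbon C5, and C5 bears both a methoxy group and a methyl group. The reacting ends of the dipole are C1 and N7, with N4 as its middle atom.

Two new bonds must form between these molecules, and they can be placed in two ways. In one pairing the substituted carbon goes to nitrogen: `O=C1CC[N+:4](=[CH2:1])[N-:7]1.CO[C:5](C)=[CH2:6]>>CO[C@@:5]1(C)[N:7]2C(=O)CC[N:4]2[CH2:1][CH2:6]1`. Here C1-C6 and N7-C5 form, and C5 ends up bonded to N7 and to its methoxy oxygen. In the other pairing the substituted carbon goes to carbon: `O=C1CC[N+:4](=[CH2:1])[N-:7]1.CO[C:5](C)=[CH2:6]>>CO[C@@:5]1(C)[CH2:1][N:4]2CCC(=O)[N:7]2[CH2:6]1`. Here C1-C5 and N7-C6 form, and C5 ends up bonded to C1. C1-N4 drops to a single bond and C5-C6 drops to a single bond in either pairing. Each product keeps the original ring and adds a second ring that contains both nitrogen atoms. Each pairing also comes in two shapes of the transition state, exo and endo, with the methyl group as the reference group. Four paths result: the exo and endo paths with the substituted carbon at nitrogen, and the exo and endo paths with the substituted carbon at carbon.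

From these structures the forecaster reasoned that the methoxy group would push electron density onto C6 and that C1 would serve as the electrophilic end of the dipole. It expected that N7 would act as the nucleophilic end. The forecaster reasoned that the matched pairing would join C1 to C6 and N7 to C5. The forecaster argued that the reversed pairing would set C1 against the least nucleophilic alkene carbon, and that both of its paths would sit higher. The forecaster expected that each exo path would lie below its endo partner.

The level is ωB97M-V/def2-TZVP//B3LYP-D3(BJ)/def2-SVP in the gas phase, the energies are given in electronic energy and a barrier is counted from the separated molecules, unless something else is named. The blind forecast that the barriers would rise in the order the exo substituted carbon at nitrogen path, the endo substituted carbon at nitrogen path, the exo substituted carbon at carbon path and the endo substituted carbon at carbon path does not hold: in rising order of the barrier in electronic energy above the separated molecules at ωB97M-V/def2-TZVP//B3LYP-D3(BJ)/def2-SVP in the gas phase: the endo substituted carbon at nitrogen path, 7.3 kcal/mol; the exo substituted carbon at nitrogen path, 10.3 kcal/mol; the exo substituted carbon at carbon path, 18.3 kcal/mol, and the endo substituted carbon at carbon path, 19.2 kcal/mol, about the same.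

The four paths cover a range of 11.9 kcal/mol between the lowest and the highest value of the barrier in electronic energy above the separated molecules at ωB97M-V/def2-TZVP//B3LYP-D3(BJ)/def2-SVP in the gas phase in the series. For the two paths with the substituted carbon at nitrogen, the barrier in electronic energy above the separated molecules at ωB97M-V/def2-TZVP//B3LYP-D3(BJ)/def2-SVP in the gas phase of the endo substituted carbon at nitrogen path lies 3.0 kcal/mol below that of the exo substituted carbon at nitrogen path. The endo substituted carbon at nitrogen path is favoured over the exo substituted carbon at nitrogen path, of the paths computed. Across the two pairings, the barrier in electronic energy above the separated molecules at ωB97M-V/def2-TZVP//B3LYP-D3(BJ)/def2-SVP in the gas phase of the endo substituted carbon at nitrogen path lies 11.0 kcal/mol below that of the exo substituted carbon at carbon path.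

Charges are IAO charges and bond orders are Wiberg bond orders in the IAO basis, at B3LYP-D3(BJ)/def2-SVP. The next question is how far the two new bonds have come in each transition state. C1-C6 has covered 45% of the way to its product bond order at the transition state of the exo substituted carbon at nitrogen path, and N7-C5 has covered 17% of the way to its product bond order. C1-C6 is further along than N7-C5 at the transition state of the exo substituted carbon at nitrogen path, and the transition state of the exo substituted carbon at nitrogen path is early. The alkene carbons carry a charge of -0.35 e on C6 at the transition state of the exo substituted carbon at nitrogen path and a charge of 0.27 e on C5.

The endo path with the substituted carbon at carbon makes the other pair of bonds, C1-C5 and N7-C6. C1-C5 has covered 45% of the way to its product bond order at the transition state of the endo substituted carbon at carbon path, and N7-C6 has covered 36% of the way to its product bond order. The transition state of the endo substituted carbon at carbon path is central. The alkene carbons carry a charge of 0.18 e on C5 at the transition state of the endo substituted carbon at carbon path and a charge of -0.29 e on C6.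

The exo path with the substituted carbon at carbon forms the same pair. C1-C5 has covered 42% of the way to its product bond order at the transition state of the exo substituted carbon at carbon path, and N7-C6 has covered 32% of the way to its product bond order. The transition state of the exo substituted carbon at carbon path is early. The alkene carbons carry a charge of 0.16 e on C5 at the transition state of the exo substituted carbon at carbon path and a charge of -0.28 e on C6.

The endo path with the substituted carbon at nitrogen returns to C1-C6 and N7-C5. C1-C6 has covered 39% of the way to its product bond order at the transition state of the endo substituted carbon at nitrogen path, and N7-C5 has covered 14% of the way to its product bond order. At the transition state of the endo substituted carbon at nitrogen path, N7-C5 is less advanced than C1-C6, and the transition state of the endo substituted carbon at nitrogen path is early. The alkene carbons carry a charge of -0.37 e on C6 at the transition state of the endo substituted carbon at nitrogen path and a charge of 0.27 e on C5.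

What about N7 of the dipole in the four transition states? In rising order of the charge on N7 at the transition state: the endo substituted carbon at nitrogen path, -0.36 e, and the exo substituted carbon at nitrogen path, -0.36 e, about the same; the exo substituted carbon at carbon path, -0.29 e, and the endo substituted carbon at carbon path, -0.28 e, about the same. Does the charge on N7 at the transition state go along with the barrier here?

Among the four paths, in every pair that differs in both, the lower barrier in electronic energy above the separated molecules at ωB97M-V/def2-TZVP//B3LYP-D3(BJ)/def2-SVP in the gas phase goes with the more negative charge on N7 at the transition state; in one further pair the barrier differs though that charge does not.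

Now the reaction energies. In rising order of the reaction energy in electronic energy between the separate, relaxed molecules of the two sides at ωB97M-V/def2-TZVP//B3LYP-D3(BJ)/def2-SVP in the gas phase: the endo substituted carbon at nitrogen path, -43.3 kcal/mol, and the exo substituted carbon at nitrogen path, -43.3 kcal/mol, about the same; the endo substituted carbon at carbon path, -39.8 kcal/mol, and the exo substituted carbon at carbon path, -39.8 kcal/mol, about the same. Does the reaction energy go along with the barrier here?

Among the four paths, in every pair that differs in both, the lower barrier in electronic energy above the separated molecules at ωB97M-V/def2-TZVP//B3LYP-D3(BJ)/def2-SVP in the gas phase goes with the lower reaction energy between the separate, relaxed molecules of the two sides; in one further pair the barrier differs though the reaction energy does not.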